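On seeing the structures, the forecaster thought of an alkene being pushed into a plain carbon-carbon single bond. The drawing itself is simple to read. Partner A is `[H]/N=[C:5](/N)[C:7](=O)CC`, which bears C5 and C7, and partner B is `[CH2:6]=[CH2:2]`, which bears C2 and C6. In partner A the amidine carbon C5 is joined directly to the ketone carbon C7. In the product the two methylene groups of partner B stand between them. So C7-C5 breaks, C2-C7 forms and C6-C5 forms. The imine nitrogen, the amino group, the carbonyl oxygen and the ethyl chain are drawn the same on both sides of the arrow.

The forecaster reasoned that four carbons would have to trade partners in a single event. It reasoned that such a four-centre exchange should be unfavourable on orbital grounds, so the climb should be very costly. The forecaster thought the groups around the breaking bond might ease things. In the forecaster's view the two nitrogens on C5 could support a growing positive charge, while the oxygen on C7 could take up negative charge. The forecaster argued that a lopsided path with some charge separation should cost less than an even homolytic one. It reasoned that the relief would be limited, since no solvent would steady the charges and the alkene would offer no polarising group. The forecaster also assumed that the old bond would have to be largely broken before the new ones could form. From that it expected a late transition state, with C7-C5 stretched well past a normal single bond. The forecaster pictured the new C2-C7 contact as still rather long at that point.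

Now to the optimised saddle point. The reacting atoms C2, C6, C5 and C7 form a ring of four atoms there, and the structure carries a single imaginary frequency of 843i cm-1. The bond being made at the ketone carbon comes out as C2-C7 at 1.72 Å at the transition state. The forecast of 2.20 Å for C2-C7 is 0.48 Å longer than the calculated value. For reference, the finished product has C2-C7 at 1.52 Å at the product end of the path. The bond being given up starts as C7-C5 at 1.53 Å at the reactant end of the path. At the top of the hill the geometry shows C7-C5 at 1.87 Å at the transition state. On this distance, the forecast of 2.05 Å for C7-C5 is 0.18 Å longer than the calculated value. The remaining contact, at the amidine carbon, appears as C6-C5 at 2.20 Å.

Distances are one way to look at the four-membered ring; bond orders are another, and the bond orders are of Wiberg's kind, in the IAO basis, at B3LYP-D3(BJ)/def2-SVP. By that count, C2-C7 has covered 67% of the way to its product bond order at the transition state, whereas C6-C5 has covered 26% of the way to its product bond order. For the old bond, C7-C5 has covered 43% of the way to its product bond order. The guess that the old bond would be largely broken before the new ones could form does not hold, since C2-C7 is further along than C7-C5. The alkene bond is also touched, the saddle point having C2-C6 with a bond order of 1.23. Averaged over the ring, the three forming and breaking bonds have made 45% of their change in bond order on average. As to where the saddle point sits along the way from starting materials to product, the blind forecast that the transition state would be late does not hold: this is a central transition state.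

What does all this cost? A word on conventions comes in here: what follows is electronic energy at ωB97M-V/def2-TZVP on geometries from B3LYP-D3(BJ)/def2-SVP in the gas phase wherever nothing else is named, with each barrier counted from the separated molecules. A useful way to look at the price is to ask what each molecule pays to be bent into shape. In that bookkeeping, the 47.6 kcal/mol of electronic energy to distort partner A, the 11.4 kcal/mol of electronic energy to distort partner B and the electronic interaction energy of 0.0 kcal/mol between them add up to the barrier of 59.0 kcal/mol in electronic energy above the separated molecules at B3LYP-D3(BJ)/def2-SVP in the gas phase. With the energy refined on the same geometry, the calculation arrives at a barrier in electronic energy above the separated molecules at ωB97M-V/def2-TZVP//B3LYP-D3(BJ)/def2-SVP in the gas phase that comes to 62.5 kcal/mol. Set against that figure, the blind forecast of 72.0 kcal/mol for the barrier in electronic energy above the separated molecules at ωB97M-V/def2-TZVP//B3LYP-D3(BJ)/def2-SVP in the gas phase lies 9.5 kcal/mol over the calculated value.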